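How high is the barrier of the step `COC(=O)C[S@:6](=O)[O:9][CH2:8][C:2]#[CH:3]>>COC(=O)C[S:6](=O)([CH:3]=[C:2]=[CH2:8])=[O:9]` in two kinds of calculation, and what is to be allowed for on a next step of its class? In `[CH:3]#[C:2][CH2:8][O:9][S@@:6](=O)CC(=O)OC`, S6 bears a doubly bonded oxygen, a methylene carrying the methyl ester group, and O9, which links S6 to the methylene carbon C8; C8 stands on the alkyne carbon C2, whose triple-bond partner C3 is the terminal carbon with one hydrogen. The step drawn here, read from left to right, is a [2,3] rearrangement of a propargyl sulfinate to an allenyl sulfone. The new sigma bond is C3-S6, which joins the terminal alkyne carbon to sulfur, and C8-O9 breaks, which detaches the oxygen from the methylene carbon. The bond C3-C2 is triple in the reactant and double in the product, C2-C8 rises to a double bond, and O9-S6 rises to a double bond. At the transition state the reacting atoms S6, O9, C8, C2 and C3 form a ring of five atoms. In `[CH2:8]=[C:2]=[CH:3][S:6](=O)(=[O:9])CC(=O)OC`, S6 bears two doubly bonded oxygens and the allene through C3, and C8 is now its terminal methylene end.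
The geometries come from B3LYP-D3(BJ)/def2-SVP; the barriers, electronic energies in the gas phase, count from the reactant at its lowest located minimum. -3.4 kcal/mol: by so much this step's barrier moves from M06-2X/def2-TZVP, 34.3 kcal/mol, to ωB97M-V/def2-TZVP, 30.9 kcal/mol. Over 85 steps of the class, computed alike, that change has a median of -2.7 kcal/mol; its middle eight tenths run from -3.8 kcal/mol to -1.9 kcal/mol: this step lies inside that span. For a next step of this class computed alike, add the class's median to its barrier at M06-2X/def2-TZVP and allow 1.1 kcal/mol either way for the barrier at ωB97M-V/def2-TZVP: it held in eight of ten or more of these steps. Left as it stands, this step's 34.3 kcal/mol at M06-2X/def2-TZVP lies 3.4 kcal/mol from its barrier at ωB97M-V/def2-TZVP; adding the median gives 31.6 kcal/mol and leaves 0.7 kcal/mol: within the allowance. This step is itself among the 85 steps counted.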